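The question is which bonds change in `Brc1ccc([C:8]#[N+:1][N-:3][C:4](c2ccccc2)=[O:6])cc1>>Brc1ccc(-[c:8]2[o:6][c:4](-c3ccccc3)[n:3][n:1]2)cc1`, and what barrier this step has. The step drawn here, read from left to right, is a ring closure of an N-acyl nitrile imine to a 1,3,4-oxadiazole.

The one bond to be made is C8-O6, and as drawn no bond has to be broken outright; the other changes are changes of bond order along the same stretch of atoms. C8-N1 drops from a triple bond to a double bond. C4-O6 drops from a double bond to a single bond. N3-C4 rises from a single bond to a double bond. That makes one new bond and three changes of order.

The reactant is an open chain of five reacting atoms in the sequence C8, N1, N3, C4, O6, and the new bond joins its two ends. C8 is a carbon with two neighbours: the para-bromophenyl group on one side and N1, by the triple bond, on the other. The bromine stands on that ring para to C8. N1 carries a formal positive charge and is joined by a single bond to N3, which carries a formal negative charge. N3 is bonded to C4, the carbonyl carbon of a benzoyl group, and C4 bears an unsubstituted phenyl ring as well as O6. None of the five atoms bears a hydrogen.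

The product is neutral, both formal charges being gone. Its new ring has five members, with O6 between C8 and C4 and the two nitrogens side by side, and each ring carbon still bears its aryl group.

The geometries come from B3LYP-D3(BJ)/def2-SVP; the barriers, electronic energies in the gas phase, count from the reactant at its lowest located minimum. This step's barrier is 6.3 kcal/mol at B3LYP-D3(BJ)/def2-SVP and 4.9 kcal/mol at ωB97M-V/def2-TZVP: it moves by -1.4 kcal/mol. For that change the class's median is -1.4 kcal/mol over 44 steps computed alike; eight of ten lie between -2.2 kcal/mol and -1.3 kcal/mol; this step lies inside that span. In eight of ten or more of these steps the class's median, added to the barrier at B3LYP-D3(BJ)/def2-SVP, gave the barrier at ωB97M-V/def2-TZVP to within 0.8 kcal/mol: on a next step of the class computed alike allow for that much. Held against this step: the sum, 4.9 kcal/mol, lies 0.0 kcal/mol from the barrier at ωB97M-V/def2-TZVP, 4.9 kcal/mol: inside the allowance.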